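You start from the groups on the reacting atoms, and you read them off the reaction as drawn: `FC(F)(F)[C:8]([CH:6]=[CH2:4])=[O:1].C1CO[CH:3]=[CH:9]C1>>FC(F)(F)[C:8]1=[CH:6][CH2:4][C@H:3]2OCCC[C@H:9]2[O:1]1`. As drawn, from left to right, this step is a hetero-Diels-Alder reaction of a heterodiene with an alkene. Which atoms make up the heterodiene? Four of them, in a row: O1, C8, C6 and C4. O1 is the carbonyl oxygen of a ketone, doubly bonded to C8. C8 carries the trifluoromethyl group and is singly bonded to C6. C6 bears one hydrogen and is doubly bonded to C4, and C4 is a methylene end with two hydrogens. And the alkene? It is the C3-C9 double bond of a six-membered ring that contains one oxygen atom. C3 bears one hydrogen and is bonded to that ring oxygen. C9 bears one hydrogen and is bonded to a ring methylene group. Three methylene groups complete the ring.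

Which bonds change? Two bonds form: C4-C3 joins the methylene end to the alkene carbon that bears the ring oxygen, and O1-C9 joins the carbonyl oxygen to the other alkene carbon. In the same step, C8-O1 drops to a single bond, C4-C6 drops to a single bond, C3-C9 drops to a single bond, and C6-C8 rises to a double bond. At the saddle point the reacting atoms form a ring of six atoms, and the transition state is exo.

What is new in the product? A six-membered ring of O1, C8, C6, C4, C3 and C9, fused to the original ring along C3-C9. C8 now bears O1 and the trifluoromethyl group on a ring double bond, and C3 and C9 are drawn as stereocentres.

Gas phase, electronic energies, barriers from the separated molecules; the geometries come from B3LYP-D3(BJ)/def2-SVP. -7.5 kcal/mol: by so much this step's barrier moves from B3LYP/def2-SVP, 23.9 kcal/mol, to B3LYP-D3(BJ)/def2-SVP, 16.4 kcal/mol. The 153 steps of its class computed alike show -7.4 kcal/mol in the median for that change, eight of ten between -8.5 kcal/mol and -6.5 kcal/mol: this step lies inside that span. What to allow for on a next step of this class computed alike: 1.1 kcal/mol around the barrier at B3LYP/def2-SVP with the class's median added, as in eight of ten or more of these steps. For this step the sum is 16.5 kcal/mol and the barrier at B3LYP-D3(BJ)/def2-SVP 16.4 kcal/mol: 0.1 kcal/mol apart, within the allowance; without the median added the miss is 7.5 kcal/mol; this step is itself among the 153 steps counted.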